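`COC(=O)[C@@:1]12C[C@](C)(OC)[C@@H:4]([CH:9]=[N:7]1)[N:5]=[N:3]2>>COC(=O)[C:1]1=[N:7][CH:9]=[CH:4][C@@](C)(OC)C1.[N:5]#[N:3]`

`CO[C@@]1(C)C[C@:1]2(C)[N:7]=[CH:9][C@H:4]1[N:5]=[N:3]2>>CO[C@@]1(C)C[C:1](C)=[N:7][CH:9]=[CH:4]1.[N:5]#[N:3]`

Read from left to right, both reactions drawn here are of one class: each is a retro-Diels-Alder loss of dinitrogen from the bridged adduct of an azine and an alkene or allene.

One thing differs between the two drawings: the group on C1, which is a methoxycarbonyl group in the methoxycarbonyl member and a methyl group in the methyl member. Each starting material is a cage with two bridgehead atoms, C1 and C4, joined by three bridges of two atoms each. One bridge is N3 and N5, joined by a double bond, with N3 on C1 and N5 on C4. Another is N7 and C9, also joined by a double bond, with N7 on C1 and C9 on C4. The third runs from a methylene group on C1 to a carbon that bears a methyl group and a methoxy group and is bonded to C4. C4 carries one hydrogen.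

In both reactions, C1-N3 and N5-C4 break, and N3 and N5 leave as dinitrogen, with N3-N5 as its triple bond. C1-N7 rises to a double bond, C4-C9 rises to a double bond, and C9-N7 drops to a single bond. The changed group sits directly on a reacting atom: C1 loses its bond to N3 and ends double-bonded to N7.

The other product is a six-membered ring with one nitrogen and two double bonds. The ester group stays on C1 in the methoxycarbonyl member, and the methyl group stays on C1 in the methyl member.

A barrier means, for both members, the height above the reactant at its lowest located minimum; two barriers that lie 1.0 kcal/mol or less apart count as too close to call; electronic energy and the gas phase apply to every barrier here; each structure is the one optimised at B3LYP-D3(BJ)/def2-SVP, whatever the level of its energy.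

At B3LYP/def2-SVP one finds a barrier of 5.4 kcal/mol for the methoxycarbonyl member and of 6.5 kcal/mol for the methyl member: the methoxycarbonyl member has the lower barrier, by 1.1 kcal/mol.

At B3LYP-D3(BJ)/def2-SVP the barrier is 6.0 kcal/mol for the methoxycarbonyl member and 6.8 kcal/mol for the methyl member: 0.8 kcal/mol apart, and so too close to call.

The change from B3LYP/def2-SVP to B3LYP-D3(BJ)/def2-SVP moves the methoxycarbonyl member's barrier by +0.6 kcal/mol and the methyl member's by +0.3 kcal/mol: the gap (the methyl member's barrier less the methoxycarbonyl member's) goes from +1.1 kcal/mol to +0.8 kcal/mol and so moves by 0.3 kcal/mol.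

Across 416 counted pairs of 385 reactions in this class, the same change of level moves a barrier by 0.3 kcal/mol in the median and a pair's gap by 0.1 kcal/mol, sizes without sign; eight of ten gaps move by 0.3 kcal/mol or less; taken over the 70 pairs whose gap is called at B3LYP/def2-SVP: the same order at B3LYP-D3(BJ)/def2-SVP in 51, the other order in none, too close to call in 19; this pair is one of those counted.

Where a further pair of the class comes in, take the gap at B3LYP/def2-SVP as the estimate of the gap at B3LYP-D3(BJ)/def2-SVP, usually to within 0.3 kcal/mol; the barriers themselves move at least twice as far: 0.3 kcal/mol in the median against 0.1 kcal/mol; these numbers leave aside how near either level comes to the truth.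

Here the gap moves by 0.3 kcal/mol, which is within the allowance of 0.3 kcal/mol; the pair's order, called at B3LYP/def2-SVP, comes too close to call at B3LYP-D3(BJ)/def2-SVP.

How often such an estimate holds was counted on some computed cases of the class; for further cases it may hold less often.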